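`C[Si](C)(C)[c:5]1c(=O)o[cH:7][cH:2][cH:1]1.[CH:3]#[CH:9]>>C[Si](C)(C)[C@:5]12C(=O)O[C@H:7]([CH:2]=[CH:1]1)[CH:9]=[CH:3]2`

`C[Si](C)(C)[c:5]1c(=O)o[cH:7][cH:2][cH:1]1.FC(F)[C:3]#[CH:9]>>C[Si](C)(C)[C@@:5]12C(=O)O[C@@H:7]([CH:2]=[CH:1]1)[CH:9]=[C:3]2C(F)F`

The two reactions drawn here belong to one class: read from left to right, each is a Diels-Alder reaction of a 2-pyrone with an alkyne.

Both the hydrogen member and the difluoromethyl member start from one and the same pyrone, a six-membered ring of five carbons and one oxygen. In this ring, C5 bears a trimethylsilyl group and stands next to the carbonyl carbon; the ring oxygen links that carbonyl carbon to C7, and C7, C2 and C1 lead back round to C5. The ring acts as the diene, with C5 and C7 as its ends. The alkyne supplies C3 and C9, joined by a triple bond. In both members, C5-C3 and C7-C9 form, and no bond breaks as drawn. Within the pyrone, C5-C1 drops to a single bond, as does C2-C7, while C1-C2 rises to a double bond; C3-C9 goes from a triple bond to a double bond. The one group that is changed stands on C3: a hydrogen atom in the hydrogen member, a difluoromethyl group in the difluoromethyl member. It therefore sits directly on an atom that gains a bond, the alkyne carbon joined to C5, and C9 carries a hydrogen atom in both. Each product is a bridged bicyclic lactone with C5 and C7 as bridgeheads, linked by C1-C2, by C3-C9 and by the carbonyl carbon and ring oxygen. C5 keeps the trimethylsilyl group.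

Electronic energy and the gas phase hold for every barrier here; the two barriers have one kind of zero: the separated molecules; which barrier is the lower is said only for gaps over 1.0 kcal/mol; the geometries come from B3LYP-D3(BJ)/def2-SVP for both levels.

The hydrogen member's barrier stands at 27.9 kcal/mol and the difluoromethyl member's at 27.2 kcal/mol at B3LYP/def2-SVP: the two lie 0.7 kcal/mol apart, too close to call.

The barriers at B3LYP-D3(BJ)/def2-SVP are 19.4 kcal/mol for the hydrogen member and 16.1 kcal/mol for the difluoromethyl member; between the two lies a gap of 3.3 kcal/mol, the difluoromethyl member being the lower.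

Set against B3LYP/def2-SVP, B3LYP-D3(BJ)/def2-SVP moves the hydrogen member's barrier by -8.5 kcal/mol and the difluoromethyl member's by -11.1 kcal/mol: the gap (the difluoromethyl member's barrier less the hydrogen member's) goes from -0.7 kcal/mol to -3.3 kcal/mol and so moves by 2.6 kcal/mol.

For the 533 pairs counted in this class, which 315 reactions make up, a gap moves by 0.9 kcal/mol in the median where a barrier moves by 9.3 kcal/mol (sizes alone), and by 2.0 kcal/mol or less in eight pairs of ten; the order that is called at B3LYP/def2-SVP, in 329 pairs, stands at B3LYP-D3(BJ)/def2-SVP in 238, is turned round in 6 and is too close to call in 85; the count holds this pair too.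

When a further pair of the class is taken up, the estimate of the gap at B3LYP-D3(BJ)/def2-SVP is the gap at B3LYP/def2-SVP, to within 2.0 kcal/mol in eight cases of ten; a single barrier is another matter: its median move, 9.3 kcal/mol, is at least twice the gap's, 0.9 kcal/mol; what is counted is how the change of level carries through a pair, not the error of either level.

Worked on this pair: a move of 2.6 kcal/mol, beyond the 2.0 kcal/mol that eight of ten keep; and an order that cannot be called at B3LYP/def2-SVP is called at B3LYP-D3(BJ)/def2-SVP: the lower barrier is the difluoromethyl member's.

How often such an estimate holds was counted on some computed cases of the class; for further cases it may hold less often.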